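A: Two bonds have to be made in `COC/[CH:1]=[CH:4]/[CH:6]=[CH:3]/COC[CH:5]=[CH2:9]>>COC[C@H:1]1[CH2:9][C@H:5]2COC[C@H:3]2[CH:6]=[CH:4]1`: C3-C5 and C1-C9 form. C4-C1, C3-C6 and C5-C9 each drop to a single bond, and C6-C4 rises to a double bond.

B: What ties the two reacting parts to each other?

A: C3 and C5 are linked through a methylene, an oxygen and a methylene, so the product as drawn carries a six-membered carbocycle fused to a five-membered ring holding that oxygen. The methoxymethyl group stays on C1. As drawn, from left to right, this step is an intramolecular Diels-Alder reaction.

B: At which level were the structures found?

A: The saddle point and the minima on both sides were optimised at B3LYP-D3(BJ)/def2-SVP, and the ring fusion at the saddle point is cis. Every other level is a single point on those geometries.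

B: Then here is what is open. How high is the barrier at each level? What reaction energy does each level give? And how far does each barrier differ from the one at the level of the geometry?

A: The level is B3LYP-D3(BJ)/def2-SVP in the gas phase, the energies are given in electronic energy and a barrier is counted from the reactant at its lowest located minimum, unless something else is named. In the calculation, the barrier in electronic energy above the reactant at its lowest located minimum in the gas phase, always with the saddle point and the minima on both sides as optimised at B3LYP-D3(BJ)/def2-SVP, comes to 20.0 kcal/mol at B3LYP-D3(BJ)/def2-SVP, 26.4 kcal/mol at B3LYP/6-31G(d), 25.7 kcal/mol at B3LYP/def2-SVP, 23.3 kcal/mol at B3LYP-D3(BJ)/def2-TZVP, 17.6 kcal/mol at PBE0-D3(BJ)/def2-SVP and 26.0 kcal/mol at ωB97X-D/6-311+G(d,p).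

B: Now the reaction energies, with the levels in the same order.

A: The level of the geometry has a -36.7 kcal/mol reaction energy in electronic energy between the reactant and the product, each at its lowest located minimum at B3LYP-D3(BJ)/def2-SVP in the gas phase. The first single point has a -31.7 kcal/mol reaction energy in electronic energy between the reactant and the product, each at its lowest located minimum at B3LYP/6-31G(d)//B3LYP-D3(BJ)/def2-SVP in the gas phase. Next stands a -32.3 kcal/mol reaction energy in electronic energy between the reactant and the product, each at its lowest located minimum at B3LYP/def2-SVP//B3LYP-D3(BJ)/def2-SVP in the gas phase. Then comes a -30.2 kcal/mol reaction energy in electronic energy between the reactant and the product, each at its lowest located minimum at B3LYP-D3(BJ)/def2-TZVP//B3LYP-D3(BJ)/def2-SVP in the gas phase. The list goes on with a -47.3 kcal/mol reaction energy in electronic energy between the reactant and the product, each at its lowest located minimum at PBE0-D3(BJ)/def2-SVP//B3LYP-D3(BJ)/def2-SVP in the gas phase. It closes with a -39.9 kcal/mol reaction energy in electronic energy between the reactant and the product, each at its lowest located minimum at ωB97X-D/6-311+G(d,p)//B3LYP-D3(BJ)/def2-SVP in the gas phase.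

B: Back to the barrier. Set each single point against the level of the geometry, one at a time, and keep the order.

A: Taking the single points in turn, going from B3LYP-D3(BJ)/def2-SVP to B3LYP/6-31G(d)//B3LYP-D3(BJ)/def2-SVP, in electronic energy in the gas phase, raises the barrier, counted from the reactant at its lowest located minimum, by 6.4 kcal/mol. Next, going from B3LYP-D3(BJ)/def2-SVP to B3LYP/def2-SVP//B3LYP-D3(BJ)/def2-SVP, in electronic energy in the gas phase, raises the barrier, counted from the reactant at its lowest located minimum, by 5.7 kcal/mol. Then going from B3LYP-D3(BJ)/def2-SVP to B3LYP-D3(BJ)/def2-TZVP//B3LYP-D3(BJ)/def2-SVP, in electronic energy in the gas phase, raises the barrier, counted from the reactant at its lowest located minimum, by 3.3 kcal/mol. Further, going from B3LYP-D3(BJ)/def2-SVP to PBE0-D3(BJ)/def2-SVP//B3LYP-D3(BJ)/def2-SVP, in electronic energy in the gas phase, lowers the barrier, counted from the reactant at its lowest located minimum, by 2.4 kcal/mol. Finally, going from B3LYP-D3(BJ)/def2-SVP to ωB97X-D/6-311+G(d,p)//B3LYP-D3(BJ)/def2-SVP, in electronic energy in the gas phase, raises the barrier, counted from the reactant at its lowest located minimum, by 6.0 kcal/mol.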